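What can be trusted before any number arrives? Only the drawing, so take the step as drawn: `FC(F)(F)[C:6](/[CH:1]=[CH:9]\[CH3:3])=[CH:4]\F>>FC(F)(F)/[C:6](=[CH:1]/[CH:9]=[CH2:3])[CH2:4]F`. C3 is a methyl carbon and carries H3. C4 bears a fluorine and is doubly bonded to C6, which carries the trifluoromethyl group. C9 and C1 link the two ends, and each bears one hydrogen. The H3-C3 bond breaks and the H3-C4 bond forms. C3-C9 and C1-C6 each rise to a double bond, while C9-C1 and C6-C4 each drop to a single bond.

As drawn, from left to right, this step is a [1,5]-sigmatropic hydrogen shift.

What should the structures lead one to expect? The forecaster reasoned that the stretching carbon-hydrogen bond would get scant compensation from the forming one. It reasoned that fluorine would make C4 a poorer acceptor of hydrogen. The forecaster concluded that the substituents would give the shift scant help. For the overall energy, the forecaster thought a fluorine on a doubly bonded carbon was a favourable placement. It argued that moving this fluorine to a saturated carbon would cost energy. It expected the trade of an internal alkene for a terminal methylene to cost energy too. The shift was expected to run uphill.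

Before a barrier means anything, its yardstick has to be fixed. Energies are given in electronic energy at ωB97M-V/def2-TZVP//B3LYP-D3(BJ)/def2-SVP in the gas phase and a barrier is counted from the reactant at its lowest located minimum, unless something else is named. How high is the saddle point, then? The calculation finds a 36.2 kcal/mol barrier in electronic energy above the reactant at its lowest located minimum at ωB97M-V/def2-TZVP//B3LYP-D3(BJ)/def2-SVP in the gas phase. The blind forecast of 38.0 kcal/mol for the barrier in electronic energy above the reactant at its lowest located minimum at ωB97M-V/def2-TZVP//B3LYP-D3(BJ)/def2-SVP in the gas phase turned out 1.8 kcal/mol too high, which counts as a hit.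

Is bare electronic energy the right measure? Next comes a 33.6 kcal/mol barrier in electronic energy with zero-point energy above the reactant at its lowest located minimum at ωB97M-V/def2-TZVP//B3LYP-D3(BJ)/def2-SVP in the gas phase. Enthalpy brings a 32.8 kcal/mol barrier in enthalpy above the reactant at its lowest located minimum at ωB97M-V/def2-TZVP//B3LYP-D3(BJ)/def2-SVP in the gas phase. And free energy? Here the figure is a 35.8 kcal/mol barrier in free energy (harmonic, 1 atm) above the reactant at its lowest located minimum at ωB97M-V/def2-TZVP//B3LYP-D3(BJ)/def2-SVP in the gas phase.

One more choice enters at this point. The treatment of low modes after Grimme gives each vibration an entropy between that of a harmonic oscillator and that of a free rotor, closer to the rotor the softer the vibration, while zero-point energy and enthalpy stay harmonic. That treatment yields a 34.9 kcal/mol barrier in free energy (low modes after Grimme, 1 atm) above the reactant at its lowest located minimum at ωB97M-V/def2-TZVP//B3LYP-D3(BJ)/def2-SVP in the gas phase.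

Does the standard state matter? The harmonic route offers a 35.8 kcal/mol barrier in free energy (harmonic, 1 M) above the reactant at its lowest located minimum at ωB97M-V/def2-TZVP//B3LYP-D3(BJ)/def2-SVP in the gas phase. The low-mode route offers a 34.9 kcal/mol barrier in free energy (low modes after Grimme, 1 M) above the reactant at its lowest located minimum at ωB97M-V/def2-TZVP//B3LYP-D3(BJ)/def2-SVP in the gas phase.

Is the figure tied to one functional and basis set? The barrier in electronic energy above the reactant at its lowest located minimum in the gas phase, always with the saddle point and the minima on both sides as optimised at B3LYP-D3(BJ)/def2-SVP, comes to 32.1 kcal/mol at B3LYP-D3(BJ)/def2-SVP, 30.9 kcal/mol at PBE0-D3(BJ)/def2-SVP, 34.9 kcal/mol at ωB97X-D/def2-SVP, 35.9 kcal/mol at ωB97X-D/def2-TZVP and 36.2 kcal/mol at ωB97M-V/def2-TZVP. How far does each stand from the method that made the geometries? Set against B3LYP-D3(BJ)/def2-SVP, PBE0-D3(BJ)/def2-SVP//B3LYP-D3(BJ)/def2-SVP lowers the barrier, counted from the reactant at its lowest located minimum, by 1.2 kcal/mol; both barriers are in electronic energy in the gas phase. Set against B3LYP-D3(BJ)/def2-SVP, ωB97X-D/def2-SVP//B3LYP-D3(BJ)/def2-SVP raises the barrier, counted from the reactant at its lowest located minimum, by 2.8 kcal/mol; both barriers are in electronic energy in the gas phase. Set against B3LYP-D3(BJ)/def2-SVP, ωB97X-D/def2-TZVP//B3LYP-D3(BJ)/def2-SVP raises the barrier, counted from the reactant at its lowest located minimum, by 3.8 kcal/mol; both barriers are in electronic energy in the gas phase.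

Where does the step lead? The path has a reaction energy of 1.1 kcal/mol in electronic energy between the minima at the two ends of the path at ωB97M-V/def2-TZVP//B3LYP-D3(BJ)/def2-SVP in the gas phase. The geometry's own method has a reaction energy of 2.0 kcal/mol in electronic energy between the minima at the two ends of the path at B3LYP-D3(BJ)/def2-SVP in the gas phase. The step ends with a reaction energy of -1.6 kcal/mol in electronic energy between the reactant and the product, each at its lowest located minimum at ωB97M-V/def2-TZVP//B3LYP-D3(BJ)/def2-SVP in the gas phase. The blind forecast of 3.0 kcal/mol for the reaction energy in electronic energy between the reactant and the product, each at its lowest located minimum at ωB97M-V/def2-TZVP//B3LYP-D3(BJ)/def2-SVP in the gas phase turned out 4.6 kcal/mol too high.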